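Start with what has to be made in `O=[C:3]=[C:7](F)F.CC[C:5]#[C:1]CC(C)C>>CC[C:5]1=[C:1](CC(C)C)[C:7](F)(F)[C:3]1=O`: two bonds, C7-C1 and C3-C5. C7-C3 drops to a single bond. C5-C1, drawn triple in `CCC#CCC(C)C`, stands as a double bond in `CCC1=C(CC(C)C)C(F)(F)C1=O`. The product carries a four-membered ring with a carbonyl group, two fluorine atoms on one ring carbon, and an ethyl and an isobutyl group on the ring double bond. The step drawn here, read from left to right, is a [2+2] cycloaddition of a ketene with an alkyne to a cyclobutenone.

A sceptic asks two things here: how high is the barrier to this change, and what exactly does that number count? Does it stay put when the kind of energy changes, when the level changes, when the medium changes?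

The terms have to be fixed before any number: unless something else is named, barriers are counted from the complex of the two partners and given in electronic energy, in the gas phase, at ωB97M-V/def2-TZVP//B3LYP-D3(BJ)/def2-SVP. In those terms, the calculation gives a barrier of 5.8 kcal/mol above the complex of the two partners, in electronic energy at ωB97M-V/def2-TZVP//B3LYP-D3(BJ)/def2-SVP in the gas phase.

What does zero-point energy do to that? Added in, it leaves a barrier of 5.8 kcal/mol above the complex of the two partners, in electronic energy with zero-point energy at ωB97M-V/def2-TZVP//B3LYP-D3(BJ)/def2-SVP in the gas phase. The same question can be put on the geometry's own level: going from electronic energy to electronic energy with zero-point energy at B3LYP-D3(BJ)/def2-SVP in the gas phase moves the barrier, counted from the complex of the two partners, by 0.0 kcal/mol: the two values count as about the same. And enthalpy? Here the step shows a barrier of 4.8 kcal/mol above the complex of the two partners, in enthalpy at ωB97M-V/def2-TZVP//B3LYP-D3(BJ)/def2-SVP in the gas phase.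

Next comes the harmonic free energy, with a barrier of 8.1 kcal/mol above the complex of the two partners, in free energy (harmonic, 1 atm) at ωB97M-V/def2-TZVP//B3LYP-D3(BJ)/def2-SVP in the gas phase. Seen from the geometry's own level, going from electronic energy to free energy (harmonic, 1 atm) at B3LYP-D3(BJ)/def2-SVP in the gas phase raises the barrier, counted from the complex of the two partners, by 2.3 kcal/mol.

What of the soft vibrations? The treatment of low modes after Grimme places the entropy of each vibration between that of a harmonic oscillator and that of a free rotor, closer to the rotor the softer the vibration, while zero-point energy and enthalpy stay harmonic. That treatment yields a barrier of 7.1 kcal/mol above the complex of the two partners, in free energy (low modes after Grimme, 1 atm) at ωB97M-V/def2-TZVP//B3LYP-D3(BJ)/def2-SVP in the gas phase. Seen as a shift, going from electronic energy to free energy (low modes after Grimme, 1 atm) at B3LYP-D3(BJ)/def2-SVP in the gas phase raises the barrier, counted from the complex of the two partners, by 1.3 kcal/mol.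

Does the standard state count? The harmonic treatment gives a barrier of 8.1 kcal/mol above the complex of the two partners, in free energy (harmonic, 1 M) at ωB97M-V/def2-TZVP//B3LYP-D3(BJ)/def2-SVP in the gas phase. The low-mode treatment gives a barrier of 7.1 kcal/mol above the complex of the two partners, in free energy (low modes after Grimme, 1 M) at ωB97M-V/def2-TZVP//B3LYP-D3(BJ)/def2-SVP in the gas phase.

Now the level: what do other functionals and basis sets make of the same structures? One set of structures, the saddle point and the minima on both sides as optimised at B3LYP-D3(BJ)/def2-SVP, gives a barrier in electronic energy above the complex of the two partners in the gas phase of 3.9 kcal/mol at B3LYP-D3(BJ)/def2-SVP, 2.6 kcal/mol at B3LYP-D3(BJ)/6-31G(d), 5.0 kcal/mol at M06-2X/6-31G(d), 5.7 kcal/mol at M06-2X/def2-TZVP and 5.8 kcal/mol at ωB97M-V/def2-TZVP. Taken one at a time, in electronic energy in the gas phase, the change from B3LYP-D3(BJ)/def2-SVP to B3LYP-D3(BJ)/6-31G(d)//B3LYP-D3(BJ)/def2-SVP lowers the barrier, counted from the complex of the two partners, by 1.3 kcal/mol. Likewise, in electronic energy in the gas phase, the change from B3LYP-D3(BJ)/def2-SVP to M06-2X/6-31G(d)//B3LYP-D3(BJ)/def2-SVP raises the barrier, counted from the complex of the two partners, by 1.1 kcal/mol. For the remaining pair, in electronic energy in the gas phase, the change from B3LYP-D3(BJ)/def2-SVP to M06-2X/def2-TZVP//B3LYP-D3(BJ)/def2-SVP raises the barrier, counted from the complex of the two partners, by 1.8 kcal/mol.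

What remains is the medium. For acetonitrile, at B3LYP-D3(BJ)/def2-SVP, in electronic energy, a conductor-like polarizable continuum model of acetonitrile in place of the gas phase lowers the barrier, counted from the complex of the two partners, by 2.7 kcal/mol, and at B3LYP-D3(BJ)/def2-SVP, in electronic energy, the SMD (solvation model based on density) continuum model of acetonitrile in place of the gas phase lowers the barrier, counted from the complex of the two partners, by 2.6 kcal/mol. For toluene, at B3LYP-D3(BJ)/def2-SVP, in electronic energy, a conductor-like polarizable continuum model of toluene in place of the gas phase lowers the barrier, counted from the complex of the two partners, by 1.5 kcal/mol, and at B3LYP-D3(BJ)/def2-SVP, in electronic energy, the SMD (solvation model based on density) continuum model of toluene in place of the gas phase lowers the barrier, counted from the complex of the two partners, by 1.5 kcal/mol.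

Where does the step lead? The step carries a reaction energy that comes to -69.2 kcal/mol between the minima at the two ends of the path, in electronic energy at B3LYP-D3(BJ)/def2-SVP in the gas phase. The calculation assigns it a reaction energy that comes to -71.3 kcal/mol between the minima at the two ends of the path, in electronic energy at ωB97M-V/def2-TZVP//B3LYP-D3(BJ)/def2-SVP in the gas phase.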